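Here is the step, with both partners in one drawing. `CC1=CC(=O)[C@]2(C)CC[C@H]([C@H](C)C[C:6](CC(C)C)=[O:2])[C@H]2CC1.[IrH+:1]<-1<-2<-3<-4<-5([N:7](CC[NH2:3]5)S(=O)(=O)C)<-[cH]5[cH]4[cH]1[cH]2[cH-]35>>CC1=CC(=O)[C@]2(C)CC[C@H]([C@H](C)C[C@@H:6](CC(C)C)[OH:2])[C@H]2CC1.[Ir+:1]<-1<-2<-3<-45(<-[cH]6[cH-]4[cH]1[cH]3[cH]26)[N:7](CC[NH:3]5)S(C)(=O)=O`. Start at the methyl on the alkene of the seven-membered ring. Walk along that ring past its ketone to the quaternary carbon with its own methyl, where a five-membered ring is fused on. From the five-membered ring a side chain leaves through a carbon bearing a methyl, passes a methylene and arrives at C6, a ketone carbon double-bonded to O2, with an isobutyl group as its other substituent.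

A neural network potential named OrbMol v2 supplied structures and energies.

Now cross to the other partner. Ir1 holds H1, N3 holds H3, and an ethylene bridge ties N3 to N7, whose sulfur carries a methyl and two oxygens. At the start Ir1 carries cyclopentadienyl and a mesylated ethylenediamine. The whole is neutral, as the charges drawn on the metal and on its ring cancel.

As drawn, the step is a transfer of two hydrogens, one from iridium and one from nitrogen, to a carbonyl group. By the drawing, C6-H1 and O2-H3 form, and Ir1-H1 and N3-H3 break. In the end structure C6 is an alcohol carbon, the ring ketone and the ring alkene stand as they did at the start, and Ir1 keeps its ring and both nitrogens. The two drawn molecules make up a single complex at the start and at the end.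

The drawing leaves some things open. Do the hydrogens travel in step, or does one run ahead? What happens to the carbonyl on the way? Does the metal hold its nitrogens tighter once the hydrogens have gone?

Take the metal hydrogen first. In the first minimum Ir1-H1 is 1.59 Å, at the transition state 1.88 Å. Then follow the nitrogen hydrogen. N3-H3 passes from 1.02 Å in the first minimum to 1.21 Å at the transition state. At the saddle point C6-H1 is 1.24 Å, in the second minimum 1.10 Å, and O2-H3 is 0.98 Å in the second minimum. The hydride still bridges metal and carbon at the transition state, nearer to carbon, while the proton is on the move. The angle Ir1-H1-C6 is 154° at the saddle point. No length is given for O2-H3 in the transition state, where the method is less certain. The carbonyl follows along. O2-C6 passes from 1.22 Å through 1.33 Å at the saddle to 1.42 Å. The chelate answers as well. In the first minimum Ir1-N3 is 2.13 Å, at the transition state 2.08 Å, in the second minimum 1.95 Å, and Ir1-N7 moves from 2.09 Å through 2.06 Å at the saddle to 1.99 Å.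

OrbMol v2 approximates ωB97M-V/def2-TZVPD, and a small network taught at that level on like steps corrected the electronic energies.

What, then, does the whole passage cost, and where does it finish?

Barriers count from the first minimum, in gas-phase electronic energy.

The step takes a climb of 29.9 kcal/mol to the saddle point.

The start is one located arrangement of the partners, in one conformer, which need not be the lowest.

The end lies 13.2 kcal/mol above the start, and from there the complex faces a barrier that comes to 16.7 kcal/mol for the way back. Zero-point energy is not part of the electronic energies, while a hydrogen moves in this step.

The other steps of the cycle were not calculated.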